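The step `C(N1C[CH2:2]1)[CH:9]=[O:1]>>C1N2C[C@@H:2]2[C@@H:9]1[OH:1]` asks for two new bonds, C9-C2 and O1-H2, and it breaks one, C2-H2. The steps of its class are taken from two public data sets and computed anew: those in which the same pattern of bonds between the same elements forms, breaks and changes in order. The starting molecule, `[O:1]=[CH:9]CN1C[CH2:2]1`, is an aziridine: a three-membered ring of one nitrogen and two carbons. The nitrogen carries a two-carbon side chain, a methylene group joined to an aldehyde group. C9 is the aldehyde carbon, with one hydrogen on it, and O1 is the aldehyde oxygen, joined to C9 by a double bond. C2 is one of the two ring carbons. It is bonded to the ring nitrogen and to the other ring carbon, and it carries two hydrogens, one of them H2. No further substituent stands on the ring or on the side chain. The molecule is neutral, and this one molecule is all that is drawn on the left: no second partner, acid or base appears on either side. C2 and C9 are linked through the ring nitrogen and the methylene carbon. In the step, H2 passes from C2 to O1, and C9-C2 forms. O1-C9 drops to a single bond. At the saddle point the reacting atoms C2, H2, O1 and C9 form a ring of four atoms. The product, `[OH:1][C@@H:9]1CN2C[C@H:2]12`, is an alcohol with two rings that share the bond between C2 and the nitrogen: the aziridine ring is still there, and a new four-membered ring runs through C2, C9, the methylene carbon and the nitrogen. C9 now bears the hydroxyl group and one hydrogen, and C2 bears C9 in the place of H2. Both barriers are electronic energies in the gas phase, counted from the minimum at the reactant end of the path, on geometries from B3LYP-D3(BJ)/def2-SVP. 87.8 kcal/mol at B3LYP/def2-SVP, 87.3 kcal/mol at B3LYP-D3(BJ)/def2-SVP: this step's barrier moves by -0.5 kcal/mol between the two. The class's own record, 95 steps computed alike: a median move of -0.5 kcal/mol, eight of ten from -1.4 kcal/mol to 0.0 kcal/mol: this step lies inside that span. Between B3LYP/def2-SVP and B3LYP-D3(BJ)/def2-SVP the class's median move is small, -0.5 kcal/mol: on a next step of this class computed alike it is the allowance that counts: 0.9 kcal/mol around the barrier at B3LYP/def2-SVP with the median added, as in eight of ten or more of these steps. For this step the sum is 87.3 kcal/mol and the barrier at B3LYP-D3(BJ)/def2-SVP 87.3 kcal/mol: 0.0 kcal/mol apart, within the allowance; with nothing added the two barriers lie 0.5 kcal/mol apart; this step is itself among the 95 steps counted.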